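Look at what sits on the reacting atoms in `[CH2:5]=[S+:3][O-:8].C[C:2](C)=[CH:9]C=O>>C[C:2]1(C)[O:8][S:3][CH2:5][C@@H:9]1C=O`. C2 bears two methyl groups and C9 bears the formyl group. C5 is a methylene end bonded to S3, and S3 carries O8. The step drawn here, read from left to right, is a 1,3-dipolar cycloaddition of a sulfine (a thiocarbonyl oxide) to an alkene. What must change? C5-C9 forms and O8-C2 forms. C5-S3 drops to a single bond and C9-C2 drops to a single bond. A ring of five atoms closes: C2, O8, S3, C5 and C9.

What would you guess from the drawing alone? The forecaster reasoned that the oxygen end of the dipole should meet C2, which it mistook for the electron-rich carbon, and that the carbon end should meet C9, which it mistook for the electron-poor one; in fact the formyl group makes C2 the electron-poor end of the alkene. The forecaster expected that supposed match to help the barrier, but it judged that the new fully substituted carbon at C2 should cost something. The forecaster judged the sulfine a rather weak dipole, and it reasoned that the barrier should stay above that of a very reactive dipole. The forecaster reasoned that two sigma bonds should replace two pi bonds and that the charge separation of the sulfine should vanish. It expected a cost from the new ring with its weak oxygen-sulfur link, but it still expected a clearly downhill step.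

Now to the calculation: what follows is electronic energy at ωB97M-V/def2-TZVP on geometries from B3LYP-D3(BJ)/def2-SVP in the gas phase wherever nothing else is named, with each barrier counted from the separated molecules. How high is the climb? Start from the bare electronic energy, which shows a 16.4 kcal/mol barrier in electronic energy above the separated molecules at ωB97M-V/def2-TZVP//B3LYP-D3(BJ)/def2-SVP in the gas phase. The blind forecast of 20.0 kcal/mol for the barrier in electronic energy above the separated molecules at ωB97M-V/def2-TZVP//B3LYP-D3(BJ)/def2-SVP in the gas phase lies 3.6 kcal/mol over the calculated value.

Now you can move through the kinds of energy. Zero-point energy is the vibrational energy that a molecule keeps even at absolute zero. Adding it brings you to a 17.9 kcal/mol barrier in electronic energy with zero-point energy above the separated molecules at ωB97M-V/def2-TZVP//B3LYP-D3(BJ)/def2-SVP in the gas phase. Enthalpy gives a 17.2 kcal/mol barrier in enthalpy above the separated molecules at ωB97M-V/def2-TZVP//B3LYP-D3(BJ)/def2-SVP in the gas phase. Free energy then gives a 30.5 kcal/mol barrier in free energy (harmonic, 1 atm) above the separated molecules at ωB97M-V/def2-TZVP//B3LYP-D3(BJ)/def2-SVP in the gas phase. What about the low modes? Their treatment gives a 30.9 kcal/mol barrier in free energy (low modes after Grimme, 1 atm) above the separated molecules at ωB97M-V/def2-TZVP//B3LYP-D3(BJ)/def2-SVP in the gas phase. Change the standard state and you have a 28.6 kcal/mol barrier in free energy (harmonic, 1 M) above the separated molecules at ωB97M-V/def2-TZVP//B3LYP-D3(BJ)/def2-SVP in the gas phase. With both changes in place, you reach a 29.0 kcal/mol barrier in free energy (low modes after Grimme, 1 M) above the separated molecules at ωB97M-V/def2-TZVP//B3LYP-D3(BJ)/def2-SVP in the gas phase.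

From where do you count? So far the zero has been the separated molecules. Start from the complex instead and you read a 23.3 kcal/mol barrier in electronic energy above the complex of the two partners at ωB97M-V/def2-TZVP//B3LYP-D3(BJ)/def2-SVP in the gas phase. The free-energy count from that complex comes to a 25.8 kcal/mol barrier in free energy (harmonic, 1 M) above the complex of the two partners at ωB97M-V/def2-TZVP//B3LYP-D3(BJ)/def2-SVP in the gas phase.

Where does the step lead? The step has a -35.5 kcal/mol reaction energy in electronic energy between the separate, relaxed molecules of the two sides at ωB97M-V/def2-TZVP//B3LYP-D3(BJ)/def2-SVP in the gas phase. The blind forecast of -30.0 kcal/mol for the reaction energy in electronic energy between the separate, relaxed molecules of the two sides at ωB97M-V/def2-TZVP//B3LYP-D3(BJ)/def2-SVP in the gas phase lies 5.5 kcal/mol over the calculated value. The path has a -27.6 kcal/mol reaction energy in electronic energy between the minima at the two ends of the path at ωB97M-V/def2-TZVP//B3LYP-D3(BJ)/def2-SVP in the gas phase. It also has a -30.5 kcal/mol reaction energy in electronic energy between the minima at the two ends of the path at B3LYP-D3(BJ)/def2-SVP in the gas phase.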